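This case is a single rearrangement, `CCC(=O)/[CH:9]=[CH:4]/[CH2:2][SiH2:1]C>>CCC(=O)[C@H:9]([CH:4]=[CH2:2])[SiH2:1]C`. As drawn, Si1 carries a methyl group and two hydrogens and is bonded to the methylene carbon C2. C2 is joined to C4, C4 is double-bonded to C9, and C9 bears a carbonyl group whose other side holds an ethyl group. As drawn, from left to right, this step is a 1,3-silyl shift of an allylsilane. In the product, Si1 is bonded to C9, which also carries the carbonyl group, a hydrogen and a vinyl group made up of C4 and C2. The drawing requires that Si1-C9 forms and Si1-C2 breaks, while C4-C9 drops to a single bond and C2-C4 rises to a double bond.

The drawing leaves the rest open. How long are the two bonds to silicon at the transition state? The saddle point, which has a single imaginary frequency of 276i cm-1, shows Si1-C9 at 2.39 Å and Si1-C2 at 2.44 Å at the transition state. Against these values stand Si1-C2 at 1.91 Å at the reactant end of the path and Si1-C9 at 1.93 Å at the product end of the path. Its shape is s-cis: the carbonyl group on C9 has its oxygen on the same side of its bond to C9 as the double bond C4-C9.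

By bond order is meant the Wiberg bond order in the IAO basis, by charge the IAO charge, at B3LYP-D3(BJ)/def2-SVP. How far has each bond to silicon come? Si1-C2 stands at 78% of its change in bond order at the transition state, and Si1-C9 stands at 25% of its change in bond order. As for the sequence, along the path Si1-C9 lags behind Si1-C2. And the carbon chain between the two ends? At the saddle point the calculation has a bond order of 1.20 for C4-C9 at the transition state and a bond order of 1.39 for C2-C4. Where does this place the saddle point between reactant and product? The two forming and breaking bonds have made 52% of their change in bond order on average, and this is a central transition state. The path runs in one stage.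

What happens to the charges as silicon passes from one carbon to the other? The silicon atom has a charge of 0.81 e on Si1 at the reactant end of the path and a charge of 0.90 e on Si1 at the transition state. For the carbon that silicon is leaving, the computed values are a charge of -0.51 e on C2 at the reactant end of the path and a charge of -0.37 e on C2 at the transition state. For the carbon it is reaching, they are a charge of -0.23 e on C9 at the reactant end of the path and a charge of -0.33 e on C9 at the transition state.

How high is the climb to this saddle point? Here the level is ωB97M-V/def2-TZVP//B3LYP-D3(BJ)/def2-SVP in the gas phase, energies are told in electronic energy with zero-point energy and a barrier is measured from the reactant at its lowest located minimum, save where something else is named. On that basis the calculation arrives at a barrier that comes to 40.4 kcal/mol above the reactant at its lowest located minimum, in electronic energy with zero-point energy at ωB97M-V/def2-TZVP//B3LYP-D3(BJ)/def2-SVP in the gas phase. Where does the step end? It closes with a reaction energy of 1.8 kcal/mol between the reactant and the product, each at its lowest located minimum, in electronic energy with zero-point energy at ωB97M-V/def2-TZVP//B3LYP-D3(BJ)/def2-SVP in the gas phase.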